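In `CC[CH:8]=[N+:2]=[N-:5].CS[CH:9]=[CH2:6]>>CC[C@H:8]1[N:2]=[N:5][C@@H:9](SC)[CH2:6]1` two new bonds have to be made, C8-C6 and N5-C9, and nothing has to be broken outright. What gives way is bond order: C8-N2 drops to a single bond, and C6-C9 drops to a single bond. N2-N5 is drawn as a double bond on both sides of the arrow, so the drawing alone is silent on that bond.

The structures say which atoms are involved. The diazo compound `CC[CH:8]=[N+:2]=[N-:5]` is an open chain of three reacting atoms: C8 carries an ethyl group and one hydrogen, N2 is the central nitrogen with the formal positive charge, and N5 is the terminal nitrogen with the formal negative charge. The vinyl sulfide `[CH2:6]=[CH:9]SC` brings two reacting atoms: C9 carries the methylthio group and one hydrogen, and C6 is the methylene end. Each partner therefore offers two ends, C8 and N5 on one side, C6 and C9 on the other. The labels fix the pairing: C8 joins the methylene end, and N5 joins the carbon that bears sulfur. This discussion concerns that one pairing, with the stereocentres as drawn, and no other.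

The product `CC[C@@H:8]1[CH2:6][C@H:9](SC)[N:5]=[N:2]1` is a pyrazoline, a five-membered ring made of three atoms from the diazo unit and two carbons from the former double bond. Going round it, C6 lies between C8 and C9, and N2 and N5 share the one double bond left in the ring. The formal charges of the diazo unit are gone from the drawn product. The ethyl group stays on C8, the methylthio group stays on C9, and the sulfur atom lies outside the ring. C8 and C9 are stereocentres as drawn. At the saddle point the reacting atoms form a ring of five atoms, and C8-C6 and N5-C9 are both links of that ring.

Energies are electronic, at B3LYP-D3(BJ)/def2-SVP; the barrier is counted from the complex of the two partners; each number in a solvent rests on single points at the gas-phase geometries and is set against the gas phase; 0.5 kcal/mol or less counts as about the same. For this addition the calculation finds a barrier of 14.4 kcal/mol in the gas phase. In the conductor-like model acetonitrile lowers the barrier by 0.3 kcal/mol and toluene lowers it by 0.1 kcal/mol: both count as about the same as in the gas phase. In SMD acetonitrile lowers the barrier by 0.4 kcal/mol and toluene lowers it by 0.2 kcal/mol: both count as about the same as in the gas phase. The conductor-like model and SMD lie within 0.5 kcal/mol of each other in the barrier, for each solvent. The charges are IAO charges. The labelled atoms are the diazo carbon C8, its nitrogens N2 and N5, and the vinyl carbons C9 and C6: C8-C6 forms, N5-C9 forms, C8-N2 drops to a single bond, C6-C9 drops to a single bond, and N2-N5 is drawn double on both sides. At the transition state the labelled atoms bear 0.25 e less charge, signs aside, than at the reactant end of the path. Of every 100 steps computed alike whose labelled atoms bear over 0.10 e less charge, signs aside, at the transition state, acetonitrile in the conductor-like model lowers the barrier in 31, leaves it about the same in 38 and raises it in 31: this step is one of the 38 with about the same barrier; in SMD acetonitrile leaves this step's barrier about the same.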